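`C[C@H]1N[C@H]1[C@@H:7]1[O:2][CH2:9]1`

Let us start with the ring of three atoms in which the bonds change at the saddle point: C7, C9 and the hydrogen H7 that travels between them. We draw the reactant, `C[C@H]1N[C@H]1[C@@H:7]1[O:2][CH2:9]1`. C7 is the epoxide carbon that carries H7 and the link to the aziridine ring; O2 bridges C7 and C9, and C9 is the methylene end of the epoxide. Now the product, `C[C@H]1N[C@H]1[C-:7]=[O+:2][CH3:9]`. The C7-H7 bond breaks and the C9-H7 bond forms, so C9 becomes a methyl group on O2. In the same step the C7-C9 bond breaks, so the epoxide is gone. C7 is drawn with a negative formal charge, O2 with a positive one, and the C7-O2 bond rises to a double bond. The aziridine and its methyl group are drawn the same on both sides of the arrow.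

Three bonds change as drawn, and the hydrogen passes across the very carbon-carbon bond that is opening. How high is the climb to such a saddle point? And how much does the number move when we keep the geometries and change the level? We need a convention before we write any energy on the board: what follows is electronic energy at B3LYP-D3(BJ)/def2-SVP in the gas phase wherever nothing else is named, with each barrier counted from the minimum at the reactant end of the path.

For the climb itself, the calculation gives a barrier of 76.1 kcal/mol in electronic energy above the minimum at the reactant end of the path at B3LYP-D3(BJ)/def2-SVP in the gas phase. Now we put the other levels beside it, one functional after another, and the calculation tells us that on the geometries optimised at B3LYP-D3(BJ)/def2-SVP, the saddle point's and those of the minima on both sides, the barrier in electronic energy above the minimum at the reactant end of the path in the gas phase comes to 76.4 kcal/mol at B3LYP/def2-SVP, 76.2 kcal/mol at M06-2X/def2-TZVP, 75.0 kcal/mol at ωB97M-V/def2-TZVP and 76.1 kcal/mol at B3LYP-D3(BJ)/def2-SVP.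

Where does the path end, counted between its two minima? At the geometry's own level the calculation gives a reaction energy of 35.0 kcal/mol in electronic energy between the minima at the two ends of the path at B3LYP-D3(BJ)/def2-SVP in the gas phase. With the dispersion term left out we find a reaction energy of 34.5 kcal/mol in electronic energy between the minima at the two ends of the path at B3LYP/def2-SVP//B3LYP-D3(BJ)/def2-SVP in the gas phase. The next functional gives a reaction energy of 38.1 kcal/mol in electronic energy between the minima at the two ends of the path at M06-2X/def2-TZVP//B3LYP-D3(BJ)/def2-SVP in the gas phase. The remaining functional gives a reaction energy of 35.7 kcal/mol in electronic energy between the minima at the two ends of the path at ωB97M-V/def2-TZVP//B3LYP-D3(BJ)/def2-SVP in the gas phase.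

Now the shifts of the barrier against the geometry's own level, in the same order. As the calculation has it, at B3LYP-D3(BJ)/def2-SVP, in electronic energy, the D3(BJ) dispersion term moves the barrier, counted from the minimum at the reactant end of the path, by 0.3 kcal/mol, which counts as about the same. Next we find that going from B3LYP-D3(BJ)/def2-SVP to M06-2X/def2-TZVP//B3LYP-D3(BJ)/def2-SVP, in electronic energy in the gas phase, moves the barrier, counted from the minimum at the reactant end of the path, by 0.1 kcal/mol, which counts as about the same. And for the remaining functional the calculation finds that going from B3LYP-D3(BJ)/def2-SVP to ωB97M-V/def2-TZVP//B3LYP-D3(BJ)/def2-SVP, in electronic energy in the gas phase, lowers the barrier, counted from the minimum at the reactant end of the path, by 1.1 kcal/mol.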